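Look at the two partners as drawn, and begin with what sits on the atoms that will react. In `N#CC[C:4]#[N+:6][S-:3]` a cyanomethyl group stands on C4, C4 is triple-bonded to N6, and N6 carries S3 at the end of the chain. The formal charges are drawn plus on N6 and minus on S3. S3 has no other substituent. In `N#CC[N:9]=[CH2:1]` a second cyanomethyl group stands on N9, and N9 is double-bonded to C1, a methylene end with two hydrogens. So you have one cyano-bearing arm on C4 and one on N9, while C1 and S3 carry none.

Now write the whole step out: `N#CC[C:4]#[N+:6][S-:3].N#CC[N:9]=[CH2:1]>>N#CC[C:4]1=[N:6][S:3][N:9](CC#N)[CH2:1]1`. As drawn, from left to right, this step is a 1,3-dipolar cycloaddition of a nitrile sulfide to an imine. This way round is computed here as a rival to the other one; whether partners of these two kinds take it in an experiment is not said here.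

Read the drawing bond by bond, from left to right. Two bonds form: C4-C1 and S3-N9. C1-N9 drops to a single bond. C4-N6 is drawn triple on the left of the arrow and double on the right. Both cyano groups are drawn alike on the two sides. The drawn product holds a five-membered ring. Walking round it you meet C4, N6, S3, N9 and C1, and from C1 you come back to C4.

What the drawing leaves open is the height of the climb and the place of the transition state on the path. To follow these, you need the conventions of the numbers. The level is B3LYP-D3(BJ)/def2-SVP in the gas phase and the energies are given in electronic energy, unless something else is named; a barrier is counted from the complex of the two partners. The charges are IAO charges and the bond orders are of Wiberg's kind, in the IAO basis.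

Keep your eye on two atom pairs along the path, C4 with C1 and S3 with N9. 26% into the stretch of the path in which the bonds change, the electronic energy at B3LYP-D3(BJ)/def2-SVP in the gas phase stands at 13.5 kcal/mol above the complex of the two partners; C4-C1 is 2.31 Å long (bond order 0.17), S3-N9 is 2.75 Å long (0.14).

Where does the transition state lie? The transition state comes at 40% of the stretch of the path in which the bonds change. And what do C4-C1 and S3-N9 look like at that spot? 40% into the stretch of the path in which the bonds change, the electronic energy at B3LYP-D3(BJ)/def2-SVP in the gas phase stands at 15.7 kcal/mol above the complex of the two partners; C4-C1 is 2.09 Å long (bond order 0.37), S3-N9 is 2.62 Å long (0.27).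

How far have the two forming bonds come there? The two forming bonds have made 34% of their change in bond order at the transition state, on average: by that measure (under 40% early, over 60% late) it is early; where it lies on the way, in per cent of the stretch, is another measure. Along the path the bonds change in one stage.

So how high is the barrier? It comes out as a 15.7 kcal/mol barrier in electronic energy above the complex of the two partners at B3LYP-D3(BJ)/def2-SVP in the gas phase. Beside it stands a 19.7 kcal/mol barrier in electronic energy above the complex of the two partners at ωB97M-V/def2-TZVP//B3LYP-D3(BJ)/def2-SVP in the gas phase.

Now go on towards the right of the arrow and look again at C4 with C1 and at S3 with N9. 76% into the stretch of the path in which the bonds change, the electronic energy at B3LYP-D3(BJ)/def2-SVP in the gas phase stands at 2.6 kcal/mol below the complex of the two partners; C4-C1 is 1.59 Å long (bond order 0.91), S3-N9 is 2.31 Å long (0.69). The point at 76% of that stretch is not the path's end: its energy stands 21.5 kcal/mol above the minimum at the product end of the path. The step has a reaction energy in electronic energy between the minima at the two ends of the path at B3LYP-D3(BJ)/def2-SVP in the gas phase that comes to -24.1 kcal/mol. This step's reaction energy is better taken from ωB97M-V/def2-TZVP, which on the same geometries gives -34.4 kcal/mol.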